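`C[C:3](C)=[S+:7][O-:9].C[C:6]#[C:8]c1ccc([N+](=O)[O-])cc1`

C3 carries two methyl groups and is double-bonded to S7. S7 bears a formal positive charge and is joined to O9, which bears a formal negative charge. In the other molecule, a triple bond links C6 and C8. C6 carries a methyl group, and C8 carries a phenyl ring with a nitro group para to the alkyne. Neither alkyne carbon has a hydrogen on it.

The step as drawn joins these two molecules: `C[C:3](C)=[S+:7][O-:9].C[C:6]#[C:8]c1ccc([N+](=O)[O-])cc1>>C[C:3]1(C)[S:7][O:9][C:8](c2ccc([N+](=O)[O-])cc2)=[C:6]1C`

As drawn, from left to right, this step is a 1,3-dipolar cycloaddition of a sulfine (a thiocarbonyl oxide) to an alkyne.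

What changes in the drawing? C3-C6 forms and O9-C8 forms, so C3 ends up on the carbon with the methyl group and O9 on the carbon with the aryl ring. C3-S7 drops to a single bond, and C6-C8 stands as a double bond in the product. C3 keeps both methyl groups and has four single bonds there. S7 and O9 have lost their formal charges, and C3, S7, O9, C8 and C6 make up the ring of the product.

The saddle point, where the reacting atoms form a ring of five atoms, and the minima on both sides were optimised at B3LYP-D3(BJ)/def2-SVP. Every other level here is a single point on those geometries. How high is the barrier at the level of the geometries, and what does each other level give? What follows is electronic energy at B3LYP-D3(BJ)/def2-SVP in the gas phase wherever nothing else is named, with each barrier counted from the separated molecules. The optimised structures carry a barrier in electronic energy above the separated molecules at B3LYP-D3(BJ)/def2-SVP in the gas phase that comes to 15.5 kcal/mol.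

Staying on the basis set of the optimisation, a single point yields a barrier in electronic energy above the separated molecules at B3LYP/def2-SVP//B3LYP-D3(BJ)/def2-SVP in the gas phase that comes to 25.9 kcal/mol. Another functional with another basis set brings a barrier in electronic energy above the separated molecules at M06-2X/6-311+G(d,p)//B3LYP-D3(BJ)/def2-SVP in the gas phase that comes to 20.9 kcal/mol. The next single point comes out with a barrier in electronic energy above the separated molecules at PBE0-D3(BJ)/def2-TZVP//B3LYP-D3(BJ)/def2-SVP in the gas phase that comes to 22.3 kcal/mol. The last of the series has a barrier in electronic energy above the separated molecules at ωB97X-D/def2-TZVP//B3LYP-D3(BJ)/def2-SVP in the gas phase that comes to 28.5 kcal/mol.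

What lies between the two ends of the step? The optimised structures have a reaction energy in electronic energy between the separate, relaxed molecules of the two sides at B3LYP-D3(BJ)/def2-SVP in the gas phase that comes to -54.2 kcal/mol. The first single point supplies a reaction energy in electronic energy between the separate, relaxed molecules of the two sides at B3LYP/def2-SVP//B3LYP-D3(BJ)/def2-SVP in the gas phase that comes to -44.1 kcal/mol. Next comes a reaction energy in electronic energy between the separate, relaxed molecules of the two sides at M06-2X/6-311+G(d,p)//B3LYP-D3(BJ)/def2-SVP in the gas phase that comes to -54.0 kcal/mol. The series continues with a reaction energy in electronic energy between the separate, relaxed molecules of the two sides at PBE0-D3(BJ)/def2-TZVP//B3LYP-D3(BJ)/def2-SVP in the gas phase that comes to -44.2 kcal/mol. It closes with a reaction energy in electronic energy between the separate, relaxed molecules of the two sides at ωB97X-D/def2-TZVP//B3LYP-D3(BJ)/def2-SVP in the gas phase that comes to -41.4 kcal/mol.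

How far does each barrier stand from the one at the level of the geometries? The dispersion term comes up for the first of the single points: at B3LYP-D3(BJ)/def2-SVP, in electronic energy, the D3(BJ) dispersion term lowers the barrier, counted from the separated molecules, by 10.4 kcal/mol. For the next level, going from B3LYP-D3(BJ)/def2-SVP to M06-2X/6-311+G(d,p)//B3LYP-D3(BJ)/def2-SVP, in electronic energy in the gas phase, raises the barrier, counted from the separated molecules, by 5.4 kcal/mol. Then, going from B3LYP-D3(BJ)/def2-SVP to PBE0-D3(BJ)/def2-TZVP//B3LYP-D3(BJ)/def2-SVP, in electronic energy in the gas phase, raises the barrier, counted from the separated molecules, by 6.8 kcal/mol. Finally, going from B3LYP-D3(BJ)/def2-SVP to ωB97X-D/def2-TZVP//B3LYP-D3(BJ)/def2-SVP, in electronic energy in the gas phase, raises the barrier, counted from the separated molecules, by 13.0 kcal/mol.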